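How far along its path does the saddle point of the step `CS[C:1](=[S:6])[O:4][CH2:7][CH2:2]C#N>>CS[C:1]([SH:6])=[O:4].N#C[CH:2]=[CH2:7]` lie, and where does that place this step among others of its class?

One bond forms and two break: H2-S6 forms, while H2-C2 and C7-O4 break. Three further bonds change their order as drawn: C2-C7 rises to a double bond, O4-C1 rises to a double bond, and C1-S6 drops to a single bond. As drawn, from left to right, this step is a Chugaev elimination.

The reactant `CS[C:1](=[S:6])[O:4][CH2:7][CH2:2]C#N` is a single open-chain molecule. C1 is the central carbon of its functional group: it carries S6 as a doubly bound sulfur, O4 as a singly bound oxygen, and a methylthio group. O4 links C1 to C7, a methylene carbon. C7 is joined to C2, a second methylene carbon, and H2 is one of the two hydrogens on C2. The cyano group stands on C2, the carbon that gives up H2. C7 carries two hydrogens besides O4 and C2, and no further group.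

Two products leave the step. The first, `CS[C:1](=[O:4])[SH:6]`, contains C1 with its methylthio group, and there O4 is a carbonyl oxygen and S6 a thiol sulfur bearing H2. The second, `[CH2:7]=[CH:2]C#N`, is acrylonitrile: C2 and C7 are its two alkene carbons, C2 with the cyano group and one hydrogen, C7 the methylene end with two hydrogens. The cyano group and the methylthio group stand unchanged on both sides of the arrow. No atom in any of the three species carries a formal charge.

The hydrogen H2 thus moves from C2 to S6, and C7 parts from O4. At the saddle point the reacting atoms form a ring of six atoms, which runs S6, C1, O4, C7, C2, H2 and back to S6.

At B3LYP-D3(BJ)/def2-SVP in the gas phase: electronic energies, counted from the minimum at the reactant end of the path; a bond's progress is the share made of its change in Wiberg bond order between the path's two ends. The step has a barrier of 39.3 kcal/mol and a reaction energy of +6.2 kcal/mol. The saddle point has H2-S6 at 1.66 Å (bond order 0.46), H2-C2 at 1.36 Å (bond order 0.44) and C7-O4 at 1.91 Å (bond order 0.43). On the mean the three forming and breaking bonds have come 51% of their way at the saddle point; the 42 steps of its class computed alike show a median of 45%, eight of ten between 40% and 50%: this step lies at the upper edge of that span. These steps split at their median reaction energy, +2.6 kcal/mol: the half with the lower reaction energies has its saddle points at a median of 41%, the other half at 48%: in this class the bonds have come less far at the saddle points of the steps with the lower reaction energies; this step is of the half with the higher reaction energies. Three classes, computed alike and ordered by their median reaction energies, each with that median and, behind it, the median of how far the bonds have come at its saddle points: a 1,3-dipolar cycloaddition of a nitrile sulfide to an alkene, 410 steps: -33.6 kcal/mol, 27%; a retro-Diels-Alder loss of an alkene from a bicyclooctadiene to an arene, 43 steps: -10.3 kcal/mol, 50%; this step's class, 42 steps: +2.6 kcal/mol, 45%. At the more reliable ωB97M-V/def2-TZVP the median reaction energy for the 1,3-dipolar cycloaddition of a nitrile sulfide to an alkene would be about -44 kcal/mol in place of -33.6 kcal/mol.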